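The methyl member: `C/[N+:3]([CH2-:8])=[CH:1]\C#N.C[CH:6]=[CH2:2]>>C[N:3]1[CH2:8][CH2:2][C@H:6](C)[C@H:1]1C#N`. The carbamoyl member: `C/[N+:3]([CH2-:8])=[CH:1]\C#N.NC(=O)[CH:6]=[CH2:2]>>C[N:3]1[CH2:8][CH2:2][C@@H:6](C(N)=O)[C@@H:1]1C#N`.

The two reactions shown share their class: either one, taken from left to right as drawn, is a 1,3-dipolar cycloaddition of an azomethine ylide to an alkene.

One group tells the two drawings apart: C6 of the alkene carries a methyl group in the methyl member and a carbamoyl group in the carbamoyl member. On the left-hand side of each reaction stand two molecules. One is the ylide, the same in both: N3 bears a methyl group and a formal plus charge, C8 is a methylene end with a formal minus charge, and C1 is held to N3 by a double bond and carries a cyano group. The other is the alkene, with C6 double-bonded to the terminal carbon C2. On the right-hand side stands one molecule, a five-membered ring of N3, C8, C2, C6 and C1, with no formal charges. Two bonds are new there: C1-C6 and C8-C2. The C6-C2 double bond drops to a single bond, and the double bond between nitrogen and C1 is gone as well, leaving a single bond. The changed group sits directly on C6 on both sides, so it stands on an atom whose bonds change: on the left on a carbon of the double bond, on the right on a ring carbon next to C1 and C2.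

What is compared throughout is the electronic reaction energy at B3LYP-D3(BJ)/def2-SVP; a difference of 1.0 kcal/mol or less is too close to call; above that, the lower reaction energy is the more negative or less positive one; both reaction energies are defined alike: the difference between the separate, relaxed molecules of the two sides, with the left-hand side subtracted; the same structures, those optimised in the gas phase, are used in both media. For the reaction energy in the gas phase the calculation returns -57.7 kcal/mol for the methyl member and -59.6 kcal/mol for the carbamoyl member; the carbamoyl member's reaction energy is the lower of the two, by 1.9 kcal/mol. In a conductor-like polarizable continuum model of toluene, -55.2 kcal/mol is computed as the reaction energy of the methyl member, -56.2 kcal/mol as that of the carbamoyl member; neither is named as the lower, since 1.0 kcal/mol is too close to call. On paper, the carbamoyl member's reaction forwards and the methyl member's backwards add up to an exchange, whose energy is the carbamoyl member's reaction energy less the methyl member's. On going from the gas phase to the conductor-like model of toluene the reaction energy of the methyl member shifts by +2.5 kcal/mol, the one of the carbamoyl member by +3.4 kcal/mol; the difference was -1.9 kcal/mol and becomes -1.0 kcal/mol: a change of 0.9 kcal/mol. For this class the count runs over 381 pairs, which draw on 354 reactions: a pair's difference changes by a median of 0.3 kcal/mol, against 2.3 kcal/mol for a reaction energy alone, both as sizes; in eight pairs out of ten the change is 0.5 kcal/mol or less; a lower member is named in the gas phase in 298 pairs; in the conductor-like model of toluene that member stays lower in 288, gives way in none, and the call is too close in 10; that count includes this pair. Given a further pair from this class, take the difference in the conductor-like model of toluene to be its value in the gas phase: within 0.5 kcal/mol of that value eight times out of ten; the ranking is kept in 288 of 298 ranked pairs; for a single reaction energy the median shift is 2.3 kcal/mol, two times the difference's 0.3 kcal/mol or more; agreement between the two settings is counted; the accuracy of the continuum model is a separate matter. In this pair the difference changes by 0.9 kcal/mol, outside the rule's 0.5 kcal/mol; the carbamoyl member lies lower in the gas phase, while in the conductor-like model of toluene no lower member can be named.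

How often such an estimate holds was counted on some computed cases of the class; for further cases it may hold less often.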